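What I look at in a drawing like this is what hangs on the atoms that react, so here is the reaction: `N#CC[N:2]=[N+:8]=[N-:9].c1cncc(C[C:7]#[CH:6])c1>>N#CC[n:2]1[n:8][n:9][c:7](Cc2cccnc2)[cH:6]1`. As drawn, from left to right, this step is a 1,3-dipolar cycloaddition of an azide to an alkyne. The azide `N#CC[N:2]=[N+:8]=[N-:9]` is a chain of three nitrogens, N2, N8 and N9. N2 carries a methylene, and that methylene carries a cyano group. N8 bears the formal plus charge, and N9, the terminal nitrogen, bears the formal minus charge. The alkyne `[CH:6]#[C:7]Cc1cccnc1` has C6 as its terminal carbon, with one hydrogen on it. C7, its partner in the triple bond, carries a methylene that leads to a pyridine ring. One ring carbon lies between the point of attachment and the ring nitrogen. The product `N#CC[n:2]1[cH:6][c:7](Cc2cccnc2)[n:9][n:8]1` is a single molecule holding every atom of both partners. Its new ring has five atoms, three nitrogens and two carbons. Two bonds form: N2-C6 joins the substituted end of the azide to the terminal carbon of the alkyne, and N9-C7 joins the terminal nitrogen of the azide to the carbon bearing the methylene. On the product side C6 and C7 are neighbours in the ring, and the alkyne's triple bond is no longer drawn. N8-N9 is a ring bond too, and the formal charges on N8 and N9 are gone. The two methylene-linked groups end up on N2 and C7, with C6 and its hydrogen between them, and N8 and N9 carry no group. The comparison is of electronic energies in the gas phase; a reaction energy is the difference between the separate, relaxed molecules of the two sides; the geometries come from B3LYP-D3(BJ)/def2-SVP and stay the same at both levels. This step's reaction energy is -70.8 kcal/mol at M06-2X/def2-TZVP and -74.4 kcal/mol at ωB97M-V/def2-TZVP; that is a shift of -3.6 kcal/mol. In this class, with 427 steps counted, the median shift is -3.5 kcal/mol and eight of ten fall between -4.5 kcal/mol and -3.1 kcal/mol; this step, one of those counted, lies inside that span. For a further step of this class, take 3.5 kcal/mol off the value at M06-2X/def2-TZVP, and the result estimates that step's reaction energy at ωB97M-V/def2-TZVP; 1.0 kcal/mol is the margin (how far that span reaches from its median); it is the shift's spread that the margin measures: how near either level comes to the true value is another matter. This step by the rule: -70.8 kcal/mol less 3.5 kcal/mol comes to -74.3 kcal/mol; the calculation at ωB97M-V/def2-TZVP has -74.4 kcal/mol; the difference, 0.1 kcal/mol, is inside the margin.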